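What does swapping one group do to a ring closure when that group sits on a carbon that has to gain a new bond? Here is the fluoro member: `F/[CH:2]=[CH:8]/[CH:5]=[CH2:4].N#CCOC(=O)[CH:7]=[CH2:1]>>N#CCOC(=O)[C@@H:7]1[C@@H:2](F)[CH:8]=[CH:5][CH2:4][CH2:1]1`. The diene `C=C/C=C/F` meets `C=CC(=O)OCC#N`, an alkene that carries an ester group with a cyano group at its tail. In the methyl member the diene is `C=C/C=C/C`, and the partner stays the same.

Read the labels with me. C4-C1 forms at the end of the diene with no group on it. C2-C7 forms at the other end, joining the carbon with the varied group to the carbon with the ester. C5-C8 rises to a double bond, while C4-C5, C2-C8 and C1-C7 drop to single bonds, and the product holds a six-membered ring. You can see where the change sits: on C2, an atom that gains a bond. Two questions are open. What happens to the barrier? And what differs between the two transition states?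

Take the barrier. A word on the energies: energies are given in electronic energy at ωB97M-V/def2-TZVP//B3LYP-D3(BJ)/def2-SVP in the gas phase, unless something else is named, and a barrier is counted from the separated molecules. In the calculation, going from the methyl member to the fluoro member raises the barrier in electronic energy above the separated molecules at ωB97M-V/def2-TZVP//B3LYP-D3(BJ)/def2-SVP in the gas phase by 1.1 kcal/mol, from 14.1 kcal/mol to 15.2 kcal/mol. Computed at the level of the geometries, the barrier in electronic energy above the separated molecules at B3LYP-D3(BJ)/def2-SVP in the gas phase for the methyl member, 6.1 kcal/mol, is lower than that for the fluoro member, 7.9 kcal/mol.

Now the transition states, where the reacting atoms form a ring of six atoms, exo and with the ester carbonyl group s-cis to the reacting double bond beside it, in each member. One convention for what comes next: bond orders are Wiberg bond orders in the IAO basis and charges are IAO charges, at B3LYP-D3(BJ)/def2-SVP.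

Which bond do you look at now? C2-C7, the one at the carbon with the varied group. How long is it in each member? C2-C7 at the transition state of the fluoro member, 2.53 Å, is shorter than that bond at the transition state of the methyl member, 2.61 Å. And C4-C1, at the other end of the diene? C4-C1 at the transition state of the methyl member, 2.02 Å, is shorter than that bond at the transition state of the fluoro member, 2.06 Å. Which of the two new bonds has come further within each member? C4-C1 is further along than C2-C7 at the transition state of the fluoro member, and C4-C1 is further along than C2-C7 at the transition state of the methyl member. Where on the path do these saddle points lie? The optimised structures place them clearly: the transition state is early in both members.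

What charge sits on the carbon with the varied group? The charge on C2 at the transition state of the methyl member, -0.06 e, is more negative than that at the transition state of the fluoro member, 0.20 e. As for the other ends of the new bonds, the two members are about the same in the charge on C4, the charge on C1 and the charge on C7, all at the transition state.

Where does the step end, once the ring is closed? The calculation has it that the reaction energy in electronic energy between the separate, relaxed molecules of the two sides at ωB97M-V/def2-TZVP//B3LYP-D3(BJ)/def2-SVP in the gas phase for the methyl member, -46.1 kcal/mol, is higher than that for the fluoro member, -48.1 kcal/mol.

Does the C2-C7 distance at the transition state go along with the barrier here?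

In this pair the lower barrier in electronic energy above the separated molecules at ωB97M-V/def2-TZVP//B3LYP-D3(BJ)/def2-SVP in the gas phase goes with the longer C2-C7 distance at the transition state.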